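A forecaster working from the drawing alone could see the two structures, the bonds that change, the level and the medium, and could see no number of the calculation. The step as drawn is `C=CCN1C(=O)[CH:7]=[CH:6]C1=O.C[C:9](=[O:10])[O:1][OH:5]>>C=CCN1C(=O)[C@H:7]2[C@@H:6](C1=O)[O:5]2.C[C:9]([OH:10])=[O:1]`. The step drawn here, read from left to right, is an epoxidation of an alkene by a peracid (the Prilezhaev reaction). Partner A is `C=CCN1C(=O)[CH:7]=[CH:6]C1=O`, which bears C6 and C7, and partner B is `C[C:9](=[O:10])[O:1][OH:5]`, which bears O1, H5, O5, C9 and O10.

Partner A is built on a five-membered ring that holds one nitrogen and two carbonyl groups, and the nitrogen bears an allyl group. The double bond between C6 and C7 stands between those two carbonyl groups. In partner B, O5 carries H5 and is bonded to O1, while O1 is bonded to C9, which also carries the carbonyl oxygen O10. Reading across the arrow, C7-O5 and C6-O5 form, so O5 ends up bonded to both carbons of the former double bond. O5-O1 breaks, O5-H5 breaks and H5-O10 forms. C7-C6 drops to a single bond, O1-C9 rises to a double bond and C9-O10 drops to a single bond.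

The forecaster reasoned that the two carbonyl groups would withdraw electron density from the double bond. It reasoned that the alkene would then be a poor donor into the antibonding oxygen-oxygen orbital of partner B. The forecaster expected these groups to push the barrier from the complex upward against that of a simple alkene. The forecaster expected O5 to approach C6 and C7 symmetrically. The two forming carbon-oxygen bonds should be still long at the transition state. The oxygen-oxygen bond should be stretched well beyond its equilibrium length. The forecaster argued that the poor alkene would shift the transition state toward product. The forecaster weighed the stretched oxygen-oxygen bond against the long forming bonds and concluded that the transition state would be central.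

The calculated side opens with the height of the climb. Throughout, energies are given in electronic energy at M06-2X/def2-TZVP//B3LYP-D3(BJ)/def2-SVP in the gas phase and a barrier is counted from the complex of the two partners, unless something else is named. One set of structures, the saddle point and the minima on both sides as optimised at B3LYP-D3(BJ)/def2-SVP, gives a barrier in electronic energy above the complex of the two partners in the gas phase of 26.7 kcal/mol at B3LYP-D3(BJ)/def2-SVP, 24.7 kcal/mol at B3LYP/6-31G(d), 25.8 kcal/mol at B3LYP-D3(BJ)/def2-TZVP, 28.8 kcal/mol at PBE0-D3(BJ)/def2-SVP and 40.0 kcal/mol at M06-2X/def2-TZVP. The blind forecast of 23.0 kcal/mol for the barrier in electronic energy above the complex of the two partners at M06-2X/def2-TZVP//B3LYP-D3(BJ)/def2-SVP in the gas phase proved 17.0 kcal/mol too low. The path runs in one stage. The overall energy change is a reaction energy of -44.7 kcal/mol at M06-2X/def2-TZVP//B3LYP-D3(BJ)/def2-SVP in the gas phase, in electronic energy, between the minima at the two ends of the path. Splitting the saddle point into its two partners, the electronic distortion energy of partner A at B3LYP-D3(BJ)/def2-SVP in the gas phase, 1.6 kcal/mol, is smaller than that of partner B, 32.6 kcal/mol. Between those two distorted molecules acts an electronic interaction energy of -18.4 kcal/mol between the two distorted partners at the transition state at B3LYP-D3(BJ)/def2-SVP in the gas phase.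

The geometry comes next, beginning with the carbon-oxygen bonds. The optimised structures give a C7-O5 distance of 1.43 Å at the product end of the path and a C7-O5 distance of 1.98 Å at the transition state. The forecast of 2.02 Å for C7-O5 proved 0.04 Å too long, which counts as a hit. For the pair of new bonds, C7-O5 at the transition state, 1.98 Å, and C6-O5, 1.99 Å, are about the same. The peroxide link starts from an O5-O1 distance of 1.43 Å at the reactant end of the path and reaches an O5-O1 distance of 1.88 Å at the transition state. The forecast of 1.88 Å for O5-O1 proved exactly right, which counts as a hit. Around H5, O5-H5 at the transition state, 1.06 Å, is shorter than H5-O10, 1.46 Å.

Lengths are one measure, and the electronic structure supplies another. The charges are IAO charges and the bond orders are of Wiberg's kind, in the IAO basis, at B3LYP-D3(BJ)/def2-SVP. The bond order of C7-O5 at the transition state, 0.37, and that of C6-O5, 0.36, are about the same, and the bond order of O5-O1 at the transition state, 0.48, is smaller than that of O5-H5, 0.62. The charges set O1 with a charge of -0.15 e at the reactant end of the path beside O1 with a charge of -0.35 e at the transition state. Across the two molecules, partner A has given up 0.28 e of charge at the transition state, and partner B has taken up 0.28 e of charge at the transition state.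

How far have the bonds come at the saddle point? C7-O5 stands at 40% of its change in bond order at the transition state, and O5-O1 stands at 51% of its change in bond order. Along the path C7-O5 and C6-O5 change together. At the transition state, O5-H5 is less advanced than O5-O1. The step has a synchronicity of 0.83 at the transition state. The several forming and breaking bonds have made 35% of their change in bond order on average at the transition state. The blind forecast that the transition state would be central does not hold: the saddle point is early. M06-2X/def2-TZVP puts the barriers of this class too high, and here B3LYP-D3(BJ)/def2-SVP happens to be the better guide: in the gas phase it gives this step an electronic barrier of 26.7 kcal/mol above the complex of the two partners.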